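Which bonds change when the nitrile sulfide and the terminal alkyne below react, and what barrier does the calculation give for this step?

In `O=C[C:4]#[N+:6][S-:3]` a formyl group sits on C4, the carbon end of the chain C4, N6, S3. C4 is triple-bonded to N6, which bears a formal positive charge, and S3, bonded to N6, bears a formal negative charge. In `CC(=O)c1ccc([C:5]#[CH:1])cc1` C5 and C1 are joined by a triple bond: C5 carries a phenyl ring with an acetyl group para to the alkyne, and C1 carries a hydrogen. The product as drawn is `CC(=O)c1ccc(-[c:5]2[c:4](C=O)[n:6][s:3][cH:1]2)cc1`.

As drawn, from left to right, this step is a 1,3-dipolar cycloaddition of a nitrile sulfide to an alkyne.

Two bonds form. C4-C5 joins the formyl-bearing carbon to the aryl-bearing alkyne carbon, and S3-C1 joins the sulfur to the terminal alkyne carbon. The new bonds close a five-membered ring, an isothiazole, which runs C5, C4, N6, S3, C1. C4-N6 is a triple bond in the reactant and a double bond in the product as drawn, and C5-C1 likewise is triple in the reactant and double in the product. The formal charges on N6 and S3 are absent from the product. In the ring, the formyl group on C4 and the aryl group on C5 stand on neighbouring atoms, and the hydrogen-bearing C1 is bonded to the sulfur.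

All barriers rest on electronic energies from B3LYP-D3(BJ)/def2-SVP; a solvent model enters by single points alone, on the geometries optimised in the gas phase; as its zero a barrier has the separated molecules. This step has a barrier of 5.9 kcal/mol in the gas phase and one of 6.8 kcal/mol in a conductor-like polarizable continuum model of toluene: the change of medium shifts the barrier by +0.9 kcal/mol. Taking the 413 counted steps of the class together, this change of medium moves the barrier by +1.3 kcal/mol in the median; +1.0 kcal/mol to +2.0 kcal/mol covers eight of ten steps; this step belongs to those counted and lies below that span. Should a further step of the class come up, add 1.3 kcal/mol to its barrier in the gas phase to estimate the one in the conductor-like model of toluene, plus or minus 0.7 kcal/mol (so far does the span reach from its median); the margin speaks of the shift alone and leaves open whether the continuum model is right; the margin of this class is larger than half of its median shift (0.7 kcal/mol against 1.3 kcal/mol): in eight of ten counted steps the barrier shifts the same way, by +1.0 kcal/mol at one end and +2.0 kcal/mol at the other. Carried out on this step, the rule gives 5.9 kcal/mol plus 1.3 kcal/mol, that is 7.2 kcal/mol; the barrier computed in the conductor-like model of toluene is 6.8 kcal/mol, so that 0.4 kcal/mol lies between the two, inside the margin; had nothing been added, 0.9 kcal/mol would lie between the two; the margin goes by the span's longer side, so a step past the end that lies nearer the median may still be inside it.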